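Look at which groups sit on the reacting atoms in this reaction: `C[C:1]#[CH:8].COC(=O)c1ccc([S:7][OH:6])cc1>>COC(=O)c1ccc([S@@:7]([C:1](C)=[CH2:8])=[O:6])cc1`. The step drawn here, read from left to right, is a syn addition of a sulfenic acid to an alkyne over five centres, giving the vinyl sulfoxide. What do you find on the alkyne? C1 carries the methyl group, and C8 is the terminal carbon, with its own hydrogen beyond the triple bond. And on the other partner? S7 sits directly on the benzene ring, with O6 as its other neighbour and H6 on O6; across the ring, in the para position, stands the methyl ester group. Which bonds have to change? Two bonds form and one breaks. H6 leaves O6, so O6-H6 breaks, and the same hydrogen ends up on C8, where C8-H6 forms. At the other end of the alkyne, S7 takes C1 as a new partner, and C1-S7 forms. What is new in the product? Sulfur now bears the aromatic ring, C1 and O6, and its link to O6 is drawn double, which makes it a sulfoxide. Between C1 and C8 the drawing has a double bond in place of the triple bond; C1 bears sulfur and the methyl group, and C8 is a methylene end carrying the former H6 and its original hydrogen.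

Geometries from B3LYP-D3(BJ)/def2-SVP; on them electronic energies in the gas phase, barriers from the separated molecules. 14.4 kcal/mol at B3LYP/def2-SVP, 7.5 kcal/mol at B3LYP-D3(BJ)/def2-SVP: this step's barrier moves by -6.9 kcal/mol between the two. In its class 338 steps are computed alike, median move -6.4 kcal/mol; between -9.1 kcal/mol and -5.1 kcal/mol fall eight of ten moves: this step lies inside that span. For a next step of this class computed alike, add the class's median to its barrier at B3LYP/def2-SVP and allow 2.7 kcal/mol either way for the barrier at B3LYP-D3(BJ)/def2-SVP: the sum lay that near in eight of ten or more of the steps counted. Before anything is added, this step's two barriers stand 6.9 kcal/mol apart; the class's median added gives a sum of 8.0 kcal/mol, 0.5 kcal/mol away: within the allowance. This step belongs to the 338 steps counted.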